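`CO[C:3]([O:7][C@@H:6](C(C)C)[CH:8]=[CH2:9])=[CH2:1]`

Reading the drawing for my notes: C3 carries a methoxy group besides O7 and the methylene end C1, and C6 carries an isopropyl group and one hydrogen besides O7 and C8, in `CO[C:3]([O:7][C@@H:6](C(C)C)[CH:8]=[CH2:9])=[CH2:1]>>CO[C:3](=[O:7])[CH2:1][CH2:9]/[CH:8]=[CH:6]\C(C)C`. The step drawn here, read from left to right, is a Claisen-type [3,3]-sigmatropic rearrangement of an allyl vinyl or allyl aryl ether, sulfide or amine.

The reactant is an open chain with no ring anywhere in it. C3 bears two oxygens, O7 and the methoxy oxygen, plus its double bond to C1, a terminal methylene with two hydrogens and nothing else. On the other side of O7 stands C6, the one stereocentre in the molecule, and it holds the vinyl group made of C8 and C9. C8 bears one hydrogen, and C9 is a second terminal methylene. The reacting atoms make a chain linked in the order C1, C3, O7, C6, C8, C9, and the methoxy and isopropyl groups hang off it at C3 and C6.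

Now the changes. C1-C9 forms, a new carbon-carbon bond between the two methylene ends. O7-C6 breaks. C3-O7 rises to a double bond, and C6-C8 rises to a double bond. C1-C3 drops to a single bond, and C8-C9 drops to a single bond. At the saddle point the reacting atoms form a ring of six atoms, a boat.

The product is a methyl ester: C3 now bears O7 as its carbonyl oxygen. C1 and C9 are two linked methylene carbons, and C6 is an alkene carbon with the isopropyl group and one hydrogen, drawn cis across the new double bond to C9.

Electronic energies in the gas phase, barriers from the reactant at its lowest located minimum; both levels on geometries from B3LYP-D3(BJ)/def2-SVP. 22.0 kcal/mol at B3LYP-D3(BJ)/def2-SVP, 28.0 kcal/mol at ωB97M-V/def2-TZVP: this step's barrier moves by +6.0 kcal/mol between the two. That move has a median of +6.1 kcal/mol in its class (2,091 steps computed alike) and runs from +4.8 kcal/mol to +7.6 kcal/mol in eight of ten: this step lies inside that span. In eight of ten or more of these steps the class's median, added to the barrier at B3LYP-D3(BJ)/def2-SVP, gave the barrier at ωB97M-V/def2-TZVP to within 1.5 kcal/mol: on a next step of the class computed alike allow for that much. For this step the sum is 28.1 kcal/mol and the barrier at ωB97M-V/def2-TZVP 28.0 kcal/mol: 0.1 kcal/mol apart, within the allowance.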